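Let us look at what is drawn before anything else. In `Cl[c:5]1[cH:1][cH:6][cH:2]o1` the carbon C5 carries a chlorine and is bonded to the ring oxygen, and that oxygen is bonded on its other side to C2, which carries a hydrogen. In `O=C1C=CC(=O)[C:3](Br)=[CH:7]1` the carbon C3 carries a bromine, its double-bond neighbour C7 carries a hydrogen, and each of the two stands next to a carbonyl carbon of the six-membered ring. We write the step on the board: `Cl[c:5]1o[cH:2][cH:6][cH:1]1.O=C1C=CC(=O)[CH:7]=[C:3]1Br>>O=C1C=CC(=O)[C@@H:7]2[C@:5]3(Cl)O[C@@H:2]([CH:6]=[CH:1]3)[C@:3]12Br`. Reading it across, C5-C7 and C2-C3 form as new bonds, C7-C3, C1-C5 and C2-C6 drop to single bonds, and C1-C6 rises to a double bond.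

As drawn, from left to right, this step is a Diels-Alder reaction.

How high is the barrier of this step? And which barrier do we mean, given that one saddle point can be quoted in several kinds of energy and from different zeros? Let us agree on one thing before quoting: unless something else is named, barriers are counted from the separated molecules and given in electronic energy, in the gas phase, at ωB97M-V/def2-TZVP//B3LYP-D3(BJ)/def2-SVP. With that agreed, the calculation finds a 17.4 kcal/mol barrier at ωB97M-V/def2-TZVP//B3LYP-D3(BJ)/def2-SVP in the gas phase, in electronic energy, above the separated molecules.

What happens to this number as we dress the bare electronic energy, one term at a time? Zero-point energy is the energy a molecule keeps in its vibrations even in its lowest vibrational state. Including it, we arrive at an 18.0 kcal/mol barrier at ωB97M-V/def2-TZVP//B3LYP-D3(BJ)/def2-SVP in the gas phase, in electronic energy with zero-point energy, above the separated molecules. Next in line, enthalpy gives a 17.7 kcal/mol barrier at ωB97M-V/def2-TZVP//B3LYP-D3(BJ)/def2-SVP in the gas phase, in enthalpy, above the separated molecules. What about free energy? In the harmonic treatment we write down a 31.8 kcal/mol barrier at ωB97M-V/def2-TZVP//B3LYP-D3(BJ)/def2-SVP in the gas phase, in free energy (harmonic, 1 atm), above the separated molecules. Handling the low modes after Grimme, we have a 32.4 kcal/mol barrier at ωB97M-V/def2-TZVP//B3LYP-D3(BJ)/def2-SVP in the gas phase, in free energy (low modes after Grimme, 1 atm), above the separated molecules. What does the standard state do? Taking the harmonic treatment again, we have a 29.9 kcal/mol barrier at ωB97M-V/def2-TZVP//B3LYP-D3(BJ)/def2-SVP in the gas phase, in free energy (harmonic, 1 M), above the separated molecules. With the low modes after Grimme, the count stands at a 30.5 kcal/mol barrier at ωB97M-V/def2-TZVP//B3LYP-D3(BJ)/def2-SVP in the gas phase, in free energy (low modes after Grimme, 1 M), above the separated molecules.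

All of these count from the separated molecules. What if we start from the complex that the two partners form? That minimum at the reactant end of the path is a zero of its own. From there, the electronic energy gives a 24.6 kcal/mol barrier at ωB97M-V/def2-TZVP//B3LYP-D3(BJ)/def2-SVP in the gas phase, in electronic energy, above the complex of the two partners. From the same complex, the free energy with low modes after Grimme comes to a 26.1 kcal/mol barrier at ωB97M-V/def2-TZVP//B3LYP-D3(BJ)/def2-SVP in the gas phase, in free energy (low modes after Grimme, 1 M), above the complex of the two partners.

How far apart do the two zeros lie? Counted from the complex of the two partners the barrier in electronic energy at B3LYP-D3(BJ)/def2-SVP in the gas phase is 9.7 kcal/mol higher than counted from the separated molecules. The depth of the complex is no sharp number here: in a double-zeta basis close partners borrow each other's basis functions, and that lowers both the complex and the transition state by a few kcal/mol against the separated molecules.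

Where does the step lead? We find a reaction energy of 2.6 kcal/mol at B3LYP-D3(BJ)/def2-SVP in the gas phase, in electronic energy, between the minima at the two ends of the path. The calculation gives a reaction energy of -5.1 kcal/mol at ωB97M-V/def2-TZVP//B3LYP-D3(BJ)/def2-SVP in the gas phase, in electronic energy, between the minima at the two ends of the path. The path computed for this step runs through the exo saddle point.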